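Note to self on the ring opening of `Nc1[n:7][n:9][n:1](O)[c:5]1N`. The atoms where the bonds change are N1, N9, N7, C5 and the carbon between N7 and C5, and at the saddle point the reacting atoms form a ring of five atoms. With labels the step is `Nc1[n:7][n:9][n:1](O)[c:5]1N>>NC(=[N+:7]=[N-:9])/[C:5](N)=[N:1]/O`. N1 carries the hydroxy group and is joined to N9 on one side and to C5 on the other. C5 carries an amino group, and the neighbouring carbon, the one bonded to N7, carries the other amino group.

Reading the drawn structures forward: N1-N9 breaks, and that is the only bond that is cut. N1-C5 rises to a double bond, so N1 ends up as the nitrogen of an oxime-type unit that still holds its hydroxy group. N7 and N9 stay joined and end as the two nitrogens of a diazo group, drawn with a formal plus on N7 and a formal minus on N9. The product `[N-]=[N+]=C(N)/C(N)=N/O` is an open chain.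

Before any energy, the convention: barriers are counted from the minimum at the reactant end of the path; unless something else is named they are given in electronic energy, in the gas phase, at B3LYP-D3(BJ)/def2-SVP. The saddle point and the minima on both sides were optimised there, and every other level named below is a single point on those structures.

What is open? How far does the barrier differ once the level is changed? Which way does each shift go?

Shifts come before the barriers, taken by level name. With the dispersion term left out, in electronic energy in the gas phase, the change from B3LYP-D3(BJ)/def2-SVP to B3LYP/def2-SVP//B3LYP-D3(BJ)/def2-SVP moves the barrier, counted from the minimum at the reactant end of the path, by 0.3 kcal/mol, which counts as about the same. For the next level, in electronic energy in the gas phase, the change from B3LYP-D3(BJ)/def2-SVP to M06-2X/def2-TZVP//B3LYP-D3(BJ)/def2-SVP raises the barrier, counted from the minimum at the reactant end of the path, by 5.9 kcal/mol. For the remaining one, in electronic energy in the gas phase, the change from B3LYP-D3(BJ)/def2-SVP to ωB97M-V/def2-TZVP//B3LYP-D3(BJ)/def2-SVP raises the barrier, counted from the minimum at the reactant end of the path, by 4.6 kcal/mol.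

Now the barriers themselves, worth keeping side by side for later: the barrier in electronic energy above the minimum at the reactant end of the path in the gas phase, always with the saddle point and the minima on both sides as optimised at B3LYP-D3(BJ)/def2-SVP, comes to 21.6 kcal/mol at B3LYP-D3(BJ)/def2-SVP, 21.9 kcal/mol at B3LYP/def2-SVP, 27.5 kcal/mol at M06-2X/def2-TZVP and 26.2 kcal/mol at ωB97M-V/def2-TZVP.

How does the open chain stand against the ring? The reference calculation finds a 9.2 kcal/mol reaction energy in electronic energy between the minima at the two ends of the path at B3LYP-D3(BJ)/def2-SVP in the gas phase. The single points then give a 9.1 kcal/mol reaction energy in electronic energy between the minima at the two ends of the path at B3LYP/def2-SVP//B3LYP-D3(BJ)/def2-SVP in the gas phase. Next comes a 9.6 kcal/mol reaction energy in electronic energy between the minima at the two ends of the path at M06-2X/def2-TZVP//B3LYP-D3(BJ)/def2-SVP in the gas phase. The list ends with an 11.1 kcal/mol reaction energy in electronic energy between the minima at the two ends of the path at ωB97M-V/def2-TZVP//B3LYP-D3(BJ)/def2-SVP in the gas phase.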